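`C[CH:8]=[N+:6]=[N-:4].COC(OC)[C:2]#[CH:9]`

Five atoms make the ring I care about: C8, N6 and N4 from one molecule, C2 and C9 from the other. I write the reaction down before anything else: `C[CH:8]=[N+:6]=[N-:4].COC(OC)[C:2]#[CH:9]>>COC(OC)[C:2]1=[CH:9][C@@H:8](C)[N:6]=[N:4]1`.

The step drawn here, read from left to right, is a 1,3-dipolar cycloaddition of a diazo compound to an alkyne.

I take the left partner first. It is `C[CH:8]=[N+:6]=[N-:4]`. C8 carries one methyl group and one hydrogen. C8 is joined to N6, and N6 is joined to N4. N6 carries the formal positive charge and N4 the formal negative charge.

Now the right partner, `COC(OC)[C:2]#[CH:9]`. C2 and C9 share the triple bond. C9 carries one hydrogen. C2 carries a carbon with two methoxy groups and one hydrogen.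

Then the product, `COC(OC)[C:2]1=[CH:9][C@@H:8](C)[N:6]=[N:4]1`. I walk round its ring: C2, C9, C8, N6, N4, and back to C2. That ring has five atoms. C8 still carries its methyl group and its hydrogen. N6 and N4 now stand in the ring with no formal charge.

Two bonds must form. C8-C9 closes one side of the ring. N4-C2 closes the other. Nothing is drawn as breaking. C8-N6 drops to a single bond. C9-C2 is triple on the left and double on the right. N6-N4 is drawn double on both sides.

That is all the drawing gives me. Now I need numbers, and I fix what they mean. Energies are given in electronic energy at B3LYP-D3(BJ)/def2-SVP in the gas phase and a barrier is counted from the complex of the two partners, unless something else is named. The bond orders are of Wiberg's kind, in the IAO basis.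

I walk the path from the reactant end and look at C8-C9 and N4-C2. 24% of the way along the stretch of the path in which the bonds change, the electronic energy at B3LYP-D3(BJ)/def2-SVP in the gas phase lies 15.7 kcal/mol above the complex of the two partners; C8-C9 measures 2.32 Å (bond order 0.22), N4-C2 measures 2.43 Å (0.16).

Where does the transition state lie? The transition state lies at 30% of the stretch of the path in which the bonds change.

How high is that climb? The calculation gives a barrier of 16.2 kcal/mol at B3LYP-D3(BJ)/def2-SVP in the gas phase, in electronic energy, above the complex of the two partners. Right beside it I put a barrier of 17.1 kcal/mol at ωB97M-V/def2-TZVP//B3LYP-D3(BJ)/def2-SVP in the gas phase, in electronic energy, above the complex of the two partners.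

How far have the two forming bonds come there? The two forming bonds have made 25% of their change in bond order at the transition state, on average: by that measure (under 40% early, over 60% late) it is early; where it lies on the way, in per cent of the stretch, is another measure. The path runs in one stage.

What do C8-C9 and N4-C2 look like further along? 76% of the way along the stretch of the path in which the bonds change, the electronic energy at B3LYP-D3(BJ)/def2-SVP in the gas phase lies 17.7 kcal/mol below the complex of the two partners; C8-C9 measures 1.66 Å (bond order 0.91), N4-C2 measures 1.90 Å (0.74). The point at 76% of that stretch is not the path's end: its energy stands 32.4 kcal/mol above the minimum at the product end of the path. The step has a reaction energy of -50.1 kcal/mol at B3LYP-D3(BJ)/def2-SVP in the gas phase, in electronic energy, between the minima at the two ends of the path.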